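Here is the reaction as drawn: `CN(C)[c:9]1nc[cH:5][n:2][n:6]1.COC(=O)C[C:8]#[CH:3]>>COC(=O)C[c:8]1[cH:5]cn[c:9](N(C)C)[cH:3]1.[N:2]#[N:6]`. Which groups sit on the reacting atoms? On the left, `CN(C)[c:9]1nc[cH:5][n:2][n:6]1` is a six-membered ring with three nitrogens. C9 carries the dimethylamino group and stands between N6 and the unlabelled ring nitrogen, while C5 carries a hydrogen and is bonded to N2. Now look at `[CH:3]#[C:8]CC(=O)OC`: C3 is the terminal alkyne carbon with its hydrogen, and C8 carries a methylene group that leads on to the methyl ester.

The step drawn here, read from left to right, is a Diels-Alder reaction of a triazine or pyridazine with an alkyne in which dinitrogen leaves in the same kinetic step. From the saddle point the path followed at this level leads down to the aromatic ring and dinitrogen; at the bicyclic adduct's geometry, far below the saddle point, it crosses a nearly flat shelf, falling only a little, without stopping at a minimum: on this path cycloaddition and loss of dinitrogen are one step.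

Which bonds change? Between the two molecules, C9-C3 forms and C5-C8 forms. Inside the ring of `CN(C)[c:9]1nc[cH:5][n:2][n:6]1`, C9-N6 breaks and N2-C5 breaks, and this frees N2 and N6, bonded to each other, as `[N:2]#[N:6]`. And what is new in `COC(=O)C[c:8]1[cH:5]cn[c:9](N(C)C)[cH:3]1`? You now have a six-membered ring with one nitrogen, in which C3 and C8 stand where N6 and N2 stood. C3-C8, the triple bond of the alkyne, is now a ring bond. On this new ring, C9 bears the dimethylamino group, C8 bears the methylene group with its ester, and C3 and C5 each bear a hydrogen.

On geometries from B3LYP-D3(BJ)/def2-SVP throughout: electronic energies in the gas phase, with barriers from the separated molecules. 22.6 kcal/mol at B3LYP-D3(BJ)/def2-SVP, 26.4 kcal/mol at B3LYP-D3(BJ)/def2-TZVP: this step's barrier moves by +3.8 kcal/mol between the two. In its class the 296 steps computed alike have a median move of +3.5 kcal/mol; the middle eight tenths reach from +2.7 kcal/mol to +5.0 kcal/mol: this step lies inside that span. What carries over to a next step computed alike is the barrier at B3LYP-D3(BJ)/def2-SVP plus the class's median, with an allowance of 1.5 kcal/mol, as an estimate of the barrier at B3LYP-D3(BJ)/def2-TZVP: no fewer than eight of ten counted steps lay within the allowance. This step's own barriers, 22.6 kcal/mol at B3LYP-D3(BJ)/def2-SVP and 26.4 kcal/mol at B3LYP-D3(BJ)/def2-TZVP, differ by 3.8 kcal/mol; the sum with the median is 26.1 kcal/mol, 0.3 kcal/mol the distance left: within the allowance. This step belongs to the 296 steps counted.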